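I have to make two bonds in `C=CC[N:1]=[N+:7]=[N-:6].C=CC(=O)[CH:4]=[CH2:9]>>C=CC[N:1]1[N:7]=[N:6][CH2:9][C@H:4]1C(=O)C=C`: N1-C4 and N6-C9. No bond is drawn as breaking outright. N1-N7 drops to a single bond. C4-C9 drops to a single bond. I read the ends off the labels. N1 carries the allyl group, and N6 is the terminal nitrogen of the chain. C4 carries the carbonyl group, and C9 is the methylene end. So N1, N7, N6, C9 and C4 close a ring of five atoms in the drawn product. The vinyl group on the carbonyl and the allyl double bond stay as drawn on both sides. The step drawn here, read from left to right, is a 1,3-dipolar cycloaddition of an azide to an alkene.

Now the saddle point. I take it as optimised at B3LYP-D3(BJ)/def2-SVP in the gas phase, and the minima on both sides come from that same level. At the saddle point the reacting atoms form a ring of five atoms, and the carbonyl group on C4 is s-trans. Every other level is a single point on those structures. So I have three questions. How high is the barrier at each level? What reaction energy does each level give? How far does each barrier stand from the one at the geometry's own level?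

I fix my reading of the energies now: unless the sentence names something else, read every energy as electronic energy at B3LYP-D3(BJ)/def2-SVP in the gas phase and every barrier as measured from the separated molecules.

I start with the barrier on the structures' own terms. The calculation finds a 9.9 kcal/mol barrier in electronic energy above the separated molecules at B3LYP-D3(BJ)/def2-SVP in the gas phase. I turn to the next level and get an 18.3 kcal/mol barrier in electronic energy above the separated molecules at B3LYP/6-31G(d)//B3LYP-D3(BJ)/def2-SVP in the gas phase. The last level brings a 15.2 kcal/mol barrier in electronic energy above the separated molecules at M06-2X/6-311+G(d,p)//B3LYP-D3(BJ)/def2-SVP in the gas phase.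

Now I compare the two sides as separate molecules. I take the same three levels in the same order. I begin with a -28.3 kcal/mol reaction energy in electronic energy between the separate, relaxed molecules of the two sides at B3LYP-D3(BJ)/def2-SVP in the gas phase. Next I have a -22.2 kcal/mol reaction energy in electronic energy between the separate, relaxed molecules of the two sides at B3LYP/6-31G(d)//B3LYP-D3(BJ)/def2-SVP in the gas phase. I finish this set with a -32.2 kcal/mol reaction energy in electronic energy between the separate, relaxed molecules of the two sides at M06-2X/6-311+G(d,p)//B3LYP-D3(BJ)/def2-SVP in the gas phase.

That leaves the third question. I hold each barrier against the geometry's own level. From B3LYP-D3(BJ)/def2-SVP to B3LYP/6-31G(d)//B3LYP-D3(BJ)/def2-SVP the barrier, counted from the separated molecules, rises by 8.4 kcal/mol; both barriers are in electronic energy in the gas phase. From B3LYP-D3(BJ)/def2-SVP to M06-2X/6-311+G(d,p)//B3LYP-D3(BJ)/def2-SVP the barrier, counted from the separated molecules, rises by 5.3 kcal/mol; both barriers are in electronic energy in the gas phase.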